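The path begins at the reactant end, on the left of this reaction as drawn: `C[C:2](=[S:8])[O:1][c:4]1ccc(-c2cc(F)cc(F)c2)cc1>>C[C:2]([S:8][c:4]1ccc(-c2cc(F)cc(F)c2)cc1)=[O:1]`. As drawn, from left to right, this step is a 1,3 shift of an aryl group from oxygen to sulfur in O-aryl thiono compounds.

On the left, C4 is a carbon of a benzene ring and is bonded to O1. O1 is bonded to C2, and C2 carries a methyl group and a double bond to S8. Opposite C4 on the same ring sits a second benzene ring with two fluorine atoms. On the right, C4 is bonded to S8, S8 is bonded to C2, and C2 carries the methyl group and a double bond to O1. Both sides hold the same atoms, so nothing enters or leaves.

Read from the two drawings, C4-O1 breaks and C4-S8 forms. O1-C2 rises to a double bond and C2-S8 drops to a single bond. S8 has one neighbour on the left, C2, and two on the right, C2 and C4. O1 has two neighbours on the left, C2 and C4, and one on the right, C2. C2 stays bonded to O1 and to S8 on both sides of the arrow, and its methyl group stays on it. The aryl group moves between O1 and S8, and the second ring and its fluorine atoms stay as drawn. The two bonds at C4 are the ones to watch along the path.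

Energies and bond orders come in from here. What follows is electronic energy at B3LYP-D3(BJ)/def2-SVP in the gas phase, with each barrier counted from the minimum at the reactant end of the path, wherever nothing else is named. Charges are IAO charges and bond orders are Wiberg bond orders in the IAO basis. Where do O1 and S8 stand relative to C4 on the climb? At 27% of the stretch of the path in which the bonds change, the electronic energy at B3LYP-D3(BJ)/def2-SVP in the gas phase is 32.3 kcal/mol above the minimum at the reactant end of the path, with C4-S8 at 2.41 Å (bond order 0.24), C4-O1 at 1.64 Å (0.75).

How high is the transition state? The climb comes out as a barrier of 41.2 kcal/mol above the minimum at the reactant end of the path, in electronic energy at B3LYP-D3(BJ)/def2-SVP in the gas phase. Beside it stands a barrier of 43.3 kcal/mol above the minimum at the reactant end of the path, in electronic energy at ωB97M-V/def2-TZVP//B3LYP-D3(BJ)/def2-SVP in the gas phase.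

Where on the path does that transition state lie? The transition state comes at 49% of the stretch of the path in which the bonds change.

Is it early or late? Early or late is judged here by the bond orders: on average the two forming and breaking bonds have come 53% of their way at the transition state (early under 40%, late over 60%), which makes it central; the place on the way, in per cent of the stretch, is a second measure. The path runs in one stage.

Past the transition state, where do O1 and S8 stand relative to C4? At 96% of the stretch of the path in which the bonds change, the electronic energy at B3LYP-D3(BJ)/def2-SVP in the gas phase is 14.3 kcal/mol above the minimum at the reactant end of the path, with C4-S8 at 1.97 Å (bond order 0.94), C4-O1 at 2.26 Å (0.04). The point at 96% of that stretch is not the path's end: its energy stands 25.4 kcal/mol above the minimum at the product end of the path. The step has a reaction energy of -11.1 kcal/mol between the minima at the two ends of the path, in electronic energy at B3LYP-D3(BJ)/def2-SVP in the gas phase.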